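`COC(=O)[C:4](=[CH:5]/[CH:3]=[CH2:6])/[CH:1]=[CH:10]\[CH3:11]`

An ester group, a methyl ester, sits on C4, the middle atom of an open chain of seven carbons, and the reaction as drawn is `COC(=O)[C:4](=[CH:5]/[CH:3]=[CH2:6])/[CH:1]=[CH:10]\[CH3:11]>>COC(=O)[C:4](/[CH:5]=[CH:3]\[CH3:6])=[CH:1]/[CH:10]=[CH2:11]`. As drawn, from left to right, this step is a [1,7]-sigmatropic hydrogen shift. In the reactant, three carbon-carbon double bonds lie along the chain, C3-C6, C4-C5 and C1-C10, joined by the single bonds C5-C3 and C1-C4, with the single bond C10-C11 at one end. One end of the chain, C6, is a methylene carbon with two hydrogens and a double bond to C3. The other end, C11, is a methyl carbon, and H11 is one of its three hydrogens. Neither end carries any group beyond these hydrogens. C3, C5, C1 and C10 each bear one hydrogen. C4 bears none; its third bond goes to the carbonyl carbon of the ester group, and the ester group keeps all its bonds as drawn. In the step, H11-C11 breaks and H11-C6 forms, and the hydrogen passes from one end of the chain to the other. The bonds in between all change order: C3-C6 drops to a single bond, C5-C3 rises to a double bond, C4-C5 drops to a single bond, C1-C4 rises to a double bond, C10-C1 drops to a single bond, and C11-C10 rises to a double bond. In the product, C6 is the methyl carbon, bearing the former H11, C11 is the methylene end, and C4 has its double bond to C1. Stripped of its labels, the product is the same structure as the reactant. Both barriers are electronic energies in the gas phase, counted from the reactant at its lowest located minimum, on geometries from B3LYP-D3(BJ)/def2-SVP. This step's barrier reads 26.0 kcal/mol at M06-2X/def2-TZVP and 28.0 kcal/mol at ωB97M-V/def2-TZVP, a move by +2.0 kcal/mol. In its class, 151 steps computed alike, the same change comes to +1.4 kcal/mol in the median and to between +1.0 kcal/mol and +1.9 kcal/mol in eight of ten: this step lies over the upper end of that span. For a next step of this class computed alike: add the class's median to the barrier at M06-2X/def2-TZVP and allow for 0.5 kcal/mol: so near the sum came to the barrier at ωB97M-V/def2-TZVP in eight of ten or more of these steps. This step's own sum, 27.4 kcal/mol, misses its barrier at ωB97M-V/def2-TZVP by 0.6 kcal/mol: more than the allowance.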